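Bonds to track in `Cl[C:9][CH2:4]c1ncco1>>Cl/[CH:9]=[CH:4]\c1ncco1`: H4-C9 has to form and H4-C4 has to break. Reading the left side, C9 has two neighbours, the chlorine and C4. C4 carries the five-membered ring with its oxygen and nitrogen, plus two hydrogens, H4 and one other. On the right side the former H4 sits on C9, while C4 keeps its ring and its other hydrogen. The chlorine stays on C9. C4-C9 is drawn single on the left and double on the right, so it rises to a double bond. As drawn, from left to right, this step is a 1,2-shift of hydrogen in a singlet carbene.

The saddle point and the minima on both sides were optimised at B3LYP-D3(BJ)/def2-SVP. Every other level here is a single point on those structures. So, open questions for these notes: how high is the saddle point above the carbene at the geometry's own level? What do M06-2X/def2-TZVP and PBE0-D3(BJ)/def2-TZVP give for the same climb? And what separates the two ends of the step at each level?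

One convention for everything below: unless the sentence names something else, read every energy as electronic energy at B3LYP-D3(BJ)/def2-SVP in the gas phase and every barrier as measured from the reactant at its lowest located minimum. For the climb from the carbene, the geometry's own level gives a 12.2 kcal/mol barrier at B3LYP-D3(BJ)/def2-SVP in the gas phase, in electronic energy, above the reactant at its lowest located minimum. The single point with the next level gives a 12.5 kcal/mol barrier at M06-2X/def2-TZVP//B3LYP-D3(BJ)/def2-SVP in the gas phase, in electronic energy, above the reactant at its lowest located minimum. The remaining single point gives an 11.5 kcal/mol barrier at PBE0-D3(BJ)/def2-TZVP//B3LYP-D3(BJ)/def2-SVP in the gas phase, in electronic energy, above the reactant at its lowest located minimum.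

Now the two ends of the step, the carbene on the left and the alkene on the right. The optimised minima give a reaction energy of -64.8 kcal/mol at B3LYP-D3(BJ)/def2-SVP in the gas phase, in electronic energy, between the reactant and the product, each at its lowest located minimum. The next single points give a reaction energy of -62.5 kcal/mol at M06-2X/def2-TZVP//B3LYP-D3(BJ)/def2-SVP in the gas phase, in electronic energy, between the reactant and the product, each at its lowest located minimum. The remaining pair gives a reaction energy of -63.3 kcal/mol at PBE0-D3(BJ)/def2-TZVP//B3LYP-D3(BJ)/def2-SVP in the gas phase, in electronic energy, between the reactant and the product, each at its lowest located minimum.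

Back to the climb, with each single point set against the geometry's own level, in the same order. For the step from the carbene, with B3LYP-D3(BJ)/def2-SVP as the reference, M06-2X/def2-TZVP//B3LYP-D3(BJ)/def2-SVP moves the barrier, counted from the reactant at its lowest located minimum, by no more than 0.3 kcal/mol, in electronic energy in the gas phase: the two values count as about the same. Then, for the second single point, with B3LYP-D3(BJ)/def2-SVP as the reference, PBE0-D3(BJ)/def2-TZVP//B3LYP-D3(BJ)/def2-SVP moves the barrier, counted from the reactant at its lowest located minimum, by no more than 0.7 kcal/mol, in electronic energy in the gas phase: the two values count as about the same.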